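`[CH:5]#[N+:2][NH-:8].FC(F)(F)[N:1]=[CH2:7]`

A trifluoromethyl group sits on N1 of the imine, next to its methylene end C7, and C5 and N8 of the other reactant each carry one hydrogen: `[CH:5]#[N+:2][NH-:8].FC(F)(F)[N:1]=[CH2:7]>>FC(F)(F)[N:1]1[CH:5]=[N:2][NH:8][CH2:7]1`. The step drawn here, read from left to right, is a 1,3-dipolar cycloaddition of a nitrile imine to an imine. The nitrile imine `[CH:5]#[N+:2][NH-:8]` is a chain of three heavy atoms: C5 is triply bonded to N2, which bears a formal positive charge, and N2 is singly bonded to N8, which bears a formal negative charge. The imine `[CH2:7]=[N:1]C(F)(F)F` has a double bond between N1 and C7. On the product side stands one neutral molecule, `FC(F)(F)[N:1]1[CH:5]=[N:2][NH:8][CH2:7]1`, with a ring of five atoms: N1, C5, N2, N8 and C7. C5-N1 and N8-C7 are the two new bonds. N1-C7 drops to a single bond, and C5-N2, triple on the left, is drawn double on the right. No pair of bonded atoms comes apart. The formal charges on N2 and N8 are gone in the product. One set of geometries, optimised at B3LYP-D3(BJ)/def2-SVP, serves both levels; by reaction energy is meant the difference between the separate, relaxed molecules of the two sides; the comparison is of electronic energies in the gas phase. This step's reaction energy is -62.7 kcal/mol at M06-2X/def2-TZVP and -64.5 kcal/mol at ωB97M-V/def2-TZVP, a shift of -1.8 kcal/mol. For this class (49 counted steps), the shift has a median of -2.6 kcal/mol, eight of ten from -3.2 kcal/mol to -1.9 kcal/mol; among those counted, this step lies over that span. As to a further step of the class, take 2.6 kcal/mol off its reaction energy at M06-2X/def2-TZVP to estimate the one at ωB97M-V/def2-TZVP, give or take 0.7 kcal/mol, as far as that span reaches from the median; it is the shift's spread that the margin measures: how near either level comes to the true value is another matter. This step by the rule: -62.7 kcal/mol less 2.6 kcal/mol comes to -65.3 kcal/mol; the calculation at ωB97M-V/def2-TZVP has -64.5 kcal/mol; the difference, 0.8 kcal/mol, is outside the margin.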